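Notes to self. The forecaster had the structures, the bonds that change, the level, the medium and the question; it had no number of the calculation. What it saw: `c1([c:9]([O-:6])cc(S(c2ccccc2)(=O)=O)nc1OCC)F.C[CH2:4][Br:2]>>O=S(c1c[c:9](c(c(OCC)n1)F)[O:6][CH2:4]C)(=O)c1ccccc1.[Br-:2]`.

In kind, the step is a displacement of halide from an alkyl halide by an aryloxide.

In the substrate, O6 carries the negative charge and is bonded to C9 of a pyridine ring. The same ring bears a fluorine on the carbon next to C9, an ethoxy group and a phenylsulfonyl group. In the bromoethane, the methylene carbon C4 is bonded to Br2. O6-C4 forms and C4-Br2 breaks.

The forecaster judged the anion a poor nucleophile. It reasoned that the charge on O6 would spread into the ring. It thought the ring nitrogen, the fluorine and especially the phenylsulfonyl group would stabilise that charge further. The forecaster argued that the ethoxy group would give back only a little. A mild driving force would be expected from such an anion. The forecaster assumed that the methyl group on C4 and the fluorine next to O6 would add some repulsion. It reasoned that so stabilised an anion would face a barrier on the upper side of what oxygen anions need against a primary bromide. The forecaster concluded that a weak nucleophile and a mild driving force would make the transition state somewhat late in bond breaking. It expected C4-Br2 to be clearly stretched at the transition state and O6-C4 to remain long.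

The neural network potential OrbMol v2 yielded the energies and coordinates. For these notes, gas-phase electronic energy is meant, counted from the complex of the two partners, unless said otherwise. The calculation yields a barrier that comes to 16.4 kcal/mol. The blind forecast of 21.0 kcal/mol for the barrier lay 4.6 kcal/mol too high. The path began from a single initial conformer.

Now the bonds: GFN2-xTB supplied the Wiberg bond orders and the charges. The saddle point has an O6-C4 bond order of 0.30 in the transition structure beside a C4-Br2 bond order of 0.54. At the ring end of the oxygen, the computed structure shows a C9-O6 bond order of 1.39. The three reacting atoms show O6-C4-Br2 at 165° at the transition state. As for the two partners, the substrate has given up charge at the saddle point, and the bromoethane has taken up charge at the transition state.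

Now the lengths. The product ether has O6-C4 of length 1.45 Å at the product end. The saddle point shows an O6-C4 separation of 2.07 Å in the transition state. The forecast of 1.97 Å for O6-C4 was 0.10 Å too short. On the bromine side, the bromoethane has a C4-Br2 length of 1.98 Å at the path's reactant end, and the saddle point has C4-Br2 of length 2.45 Å in the transition state. The forecast of 2.40 Å for C4-Br2 ended up 0.05 Å too short. The potential approximates ωB97M-V in def2-TZVPD.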